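I start with what is drawn: `Cl[C:4]([CH:7]=[CH2:6])=[CH2:3].Clc1ccccc1[CH:1]=[O:2]>>Clc1ccccc1[C@H:1]1[CH2:3][C:4](Cl)=[CH:7][CH2:6][O:2]1`. Chlorine sits on C4, inside the diene, between C3 and C7. C3 and C6 are the two methylene ends. C7 carries one hydrogen and joins C4 to C6. The aldehyde carbon C1 carries the ortho-chlorophenyl ring and is double-bonded to O2.

As drawn, from left to right, this step is a hetero-Diels-Alder reaction of a diene with a heterodienophile.

Now I list the bonds. C3-C1 forms. C6-O2 forms. The product ring has six atoms: C1, C3, C4, C7, C6 and O2. C4-C7 rises to a double bond. C3-C4 drops to a single bond, and so does C7-C6. C1-O2 drops to a single bond.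

How high is the climb? The forecaster reasoned that the carbonyl would be a poor two-atom partner for this diene with no catalyst. It expected a barrier above that of a partner made of carbon alone. It reasoned that the exo arrangement would give up some orbital overlap and add to the barrier.

And the energy balance? The forecaster reasoned that two pi bonds would be traded for two sigma bonds. It expected the aryl-carbonyl conjugation and the diene's conjugation to be lost. It thought the strong carbon-oxygen pi bond would keep the release below that of a carbon-only case.

I pin down my terms now. The setting, unless another is named: electronic energy, ωB97M-V/def2-TZVP//B3LYP-D3(BJ)/def2-SVP, the gas phase, with a barrier measured from the separated molecules. The transition state computed for this step is the exo one; the endo one lies lower in energy.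

I begin with the bare saddle point, which stands at a 24.2 kcal/mol barrier at ωB97M-V/def2-TZVP//B3LYP-D3(BJ)/def2-SVP in the gas phase, in electronic energy, above the separated molecules. The blind forecast of 29.0 kcal/mol for the barrier in electronic energy above the separated molecules at ωB97M-V/def2-TZVP//B3LYP-D3(BJ)/def2-SVP in the gas phase lies 4.8 kcal/mol over the calculated value.

I go on to the next kind of energy and write down a 26.0 kcal/mol barrier at ωB97M-V/def2-TZVP//B3LYP-D3(BJ)/def2-SVP in the gas phase, in electronic energy with zero-point energy, above the separated molecules. Enthalpy is my next stop, with a 25.2 kcal/mol barrier at ωB97M-V/def2-TZVP//B3LYP-D3(BJ)/def2-SVP in the gas phase, in enthalpy, above the separated molecules.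

The free energy of activation is the free-energy gap between the saddle point and the starting molecules, the quantity that enters a rate. I take the harmonic case first and note a 39.3 kcal/mol barrier at ωB97M-V/def2-TZVP//B3LYP-D3(BJ)/def2-SVP in the gas phase, in free energy (harmonic, 1 atm), above the separated molecules. At B3LYP-D3(BJ)/def2-SVP in the gas phase, free energy (harmonic, 1 atm) in place of electronic energy raises the barrier, counted from the separated molecules, by 15.1 kcal/mol. I treat the low modes next and reach a 40.3 kcal/mol barrier at ωB97M-V/def2-TZVP//B3LYP-D3(BJ)/def2-SVP in the gas phase, in free energy (low modes after Grimme, 1 atm), above the separated molecules. I switch the standard state and get a 37.4 kcal/mol barrier at ωB97M-V/def2-TZVP//B3LYP-D3(BJ)/def2-SVP in the gas phase, in free energy (harmonic, 1 M), above the separated molecules. The low-mode treatment there stands at a 38.4 kcal/mol barrier at ωB97M-V/def2-TZVP//B3LYP-D3(BJ)/def2-SVP in the gas phase, in free energy (low modes after Grimme, 1 M), above the separated molecules.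

Last, I look at where the step leads. The geometry level has a reaction energy of -21.2 kcal/mol at B3LYP-D3(BJ)/def2-SVP in the gas phase, in electronic energy, between the minima at the two ends of the path. The path ends with a reaction energy of -24.6 kcal/mol at ωB97M-V/def2-TZVP//B3LYP-D3(BJ)/def2-SVP in the gas phase, in electronic energy, between the minima at the two ends of the path. The calculation also has a reaction energy of -27.6 kcal/mol at ωB97M-V/def2-TZVP//B3LYP-D3(BJ)/def2-SVP in the gas phase, in electronic energy, between the separate, relaxed molecules of the two sides. The blind forecast of -15.0 kcal/mol for the reaction energy in electronic energy between the separate, relaxed molecules of the two sides at ωB97M-V/def2-TZVP//B3LYP-D3(BJ)/def2-SVP in the gas phase lies 12.6 kcal/mol over the calculated value.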